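I begin at the reactant end, with two molecules. The reaction as drawn is `CC(=O)OCC[S:3]C.C=C[CH2:6][Br:7]>>C=C[CH2:6][S@@+:3](C)CCOC(C)=O.[Br-:7]`. The step drawn here, read from left to right, is a bimolecular alkylation of a sulfide by an alkyl halide to a sulfonium salt.

I read the sulfide first. S3 carries two carbons: a methyl group and a chain of two methylene carbons that ends at the oxygen of an ester group. No bond in the ester group changes. Now the halide. C6 is a methylene carbon. It holds Br7 on one side and a vinyl group on the other. The carbon-carbon double bond stays as drawn on both sides of the arrow.

I compare the two sides atom by atom. On the right S3 has three carbons on it, and it bears a formal positive charge. Br7 stands alone as an anion with a formal negative charge. So two bonds are in play. S3-C6 forms. C6-Br7 breaks. One new bond, one lost bond, and C6 is the atom they share. The charges on the right come out balanced: one plus, one minus, from two neutral molecules on the left. That is all the structures tell me. The rest I have to follow along the path.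

I need a common ground for every number from here on. What follows is electronic energy at B3LYP-D3(BJ)/ma-def2-SVP (with p functions on hydrogen) in a conductor-like polarizable continuum model of acetonitrile wherever nothing else is named, with each barrier counted from the complex of the two partners; the geometries were optimised in that medium too. For the bonds, bond orders are Wiberg bond orders in the IAO basis.

I commit to the path now. Where does the transition state lie? The transition state comes at 47% of the stretch of the path in which the bonds change. I stay at that spot and look at the two bonds, S3-C6 and C6-Br7. 47% into the stretch of the path in which the bonds change, the electronic energy at B3LYP-D3(BJ)/ma-def2-SVP (with p functions on hydrogen) in a conductor-like polarizable continuum model of acetonitrile stands at 9.2 kcal/mol above the complex of the two partners; S3-C6 is 2.64 Å long (bond order 0.29), C6-Br7 is 2.62 Å long (0.37).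

How high is the barrier? The calculation gives a barrier of 9.2 kcal/mol in electronic energy above the complex of the two partners at B3LYP-D3(BJ)/ma-def2-SVP (with p functions on hydrogen) in a conductor-like polarizable continuum model of acetonitrile. Beside it I set a barrier of 16.9 kcal/mol in electronic energy above the complex of the two partners at ωB97M-V/def2-TZVP//B3LYP-D3(BJ)/ma-def2-SVP (with p functions on hydrogen) in a conductor-like polarizable continuum model of acetonitrile.

How far have the bond changes come at this transition state? Judged by how far the bond changes have come at the transition state, 45% on average (under 40% early, over 60% late), the transition state is central; the per cent of the stretch says where it lies on the way, which is another measure. The path runs in one stage.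

Then I move on along the path and take up S3-C6 and C6-Br7 once more. 75% into the stretch of the path in which the bonds change, the electronic energy at B3LYP-D3(BJ)/ma-def2-SVP (with p functions on hydrogen) in a conductor-like polarizable continuum model of acetonitrile stands at 5.4 kcal/mol above the complex of the two partners; S3-C6 is 2.29 Å long (bond order 0.61), C6-Br7 is 2.93 Å long (0.12). At 75% of that stretch the path is not yet at its end: the energy there lies 12.8 kcal/mol above the minimum at the product end of the path. The step has a reaction energy of -7.4 kcal/mol in electronic energy between the minima at the two ends of the path at B3LYP-D3(BJ)/ma-def2-SVP (with p functions on hydrogen) in a conductor-like polarizable continuum model of acetonitrile.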